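Both reactions use the same aldehyde, `c1cc(C[CH:3]=[O:1])co1`, and the same four-carbon diene skeleton, and both build a six-membered ring from these partners. The trifluoromethyl member serves as the drawn example: `FC(F)(F)[C:2]([CH:4]=[CH2:8])=[CH2:6].c1cc(C[CH:3]=[O:1])co1>>FC(F)(F)[C:2]1=[CH:4][CH2:8][C@H:3](Cc2ccoc2)[O:1][CH2:6]1`. The aldehyde carbon C3 bonds to the diene terminus C8, and the aldehyde oxygen O1 bonds to the other terminus, C6. C8-C3 forms and C6-O1 forms in the same step. C3-O1 drops to a single bond, C8-C4 drops to a single bond, C2-C6 drops to a single bond, and C4-C2 rises to a double bond. One thing differs: the group on C2, trifluoromethyl in `[CH2:8]=[CH:4][C:2](=[CH2:6])C(F)(F)F` and bromo in `[CH2:8]=[CH:4][C:2](=[CH2:6])Br`. C2 takes part in neither of the new bonds. It stands next to C6, the atom that bonds to O1, and next to C4, which is joined in turn to C8. How high is the barrier with each group on C2? Does the new bond at C6 differ between the members at the transition state, and does the new bond at C8? Do the charges on the reacting atoms differ? How evenly do the bonds change, and where on the path does the transition state stand? How much energy does each ring closure release? Here the level is ωB97M-V/def2-TZVP//B3LYP-D3(BJ)/def2-SVP in the gas phase, energies are told in electronic energy and a barrier is measured from the separated molecules, save where something else is named. The members are compared by their exo transition states, and the endo ones are left out. On the barrier, from the bromo member to the trifluoromethyl member the barrier in electronic energy above the separated molecules at ωB97M-V/def2-TZVP//B3LYP-D3(BJ)/def2-SVP in the gas phase goes down by 2.8 kcal/mol, from 26.3 kcal/mol to 23.5 kcal/mol. Now the two transition states. The charges are IAO charges and the bond orders are of Wiberg's kind, in the IAO basis, at B3LYP-D3(BJ)/def2-SVP. C6-O1 stands on the atom next to C2 and is the bond to look at here; C8-C3, at the other end of the diene, is the one to look at then. The forming bonds, the charges on the four atoms that bond anew and the balance between the two bonds come out in one comparison: the two members are about the same in the mean share of their change in bond order that the two forming bonds have made, the charge on C8, the charge on C6, the charge on C3, the charge on O1 and the synchronicity, all at the transition state. Placed on the path, the transition state is central in both members. The step ends in `FC(F)(F)C1=CC[C@H](Cc2ccoc2)OC1` for the trifluoromethyl member and in `BrC1=CC[C@@H](Cc2ccoc2)OC1` for the bromo member. For the energy of that ring closure, the reaction energy in electronic energy between the separate, relaxed molecules of the two sides at ωB97M-V/def2-TZVP//B3LYP-D3(BJ)/def2-SVP in the gas phase for the bromo member, -29.6 kcal/mol, and that for the trifluoromethyl member, -30.5 kcal/mol, are about the same. Beside the first pair of barriers stands a second: the barrier in electronic energy above the separated molecules at B3LYP-D3(BJ)/def2-SVP in the gas phase for the bromo member, 20.8 kcal/mol, is higher than that for the trifluoromethyl member, 18.4 kcal/mol.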